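The structures come first: `[c:4]1c(N(C(C)=O)C[CH:8]=[CH2:2])c(Oc2ccc(OC)cc2)c(n(-c2ccc(cc2)C(C)C)n1)=O>>N1(C(C)=O)C[CH:8][CH2:2][c:4]2c1c(Oc1ccc(OC)cc1)c(=O)n(-c1ccc(C(C)C)cc1)n2`.

C4 is a ring carbon of the pyridazinone core and carries the unpaired electron. One neighbour of C4 is a ring nitrogen; the other is the ring carbon that bears the amide nitrogen. That nitrogen holds an acetyl group and the allyl group, whose terminal methylene carbon is C2 and whose inner carbon is C8. Elsewhere on the ring stand a methoxyphenoxy group and, on the other ring nitrogen, an isopropylphenyl group.

Which bonds change? C2-C4 forms, and the ring closes through the allyl chain. C2-C8 turns into a single bond, and in the product the unpaired electron stands on C8. The step is an attack of an aryl radical on an allyl group that makes a six-membered ring.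

How far apart are C2 and C4 in the transition structure, and how much has the double bond stretched there? For the double bond itself, the calculation yields C2-C8 at 1.32 Å at the reactant end. Against that stand C2-C4 measuring 2.32 Å in the transition structure and C2-C8 measuring 1.35 Å at the saddle. The two single bonds of the new ring show C2-C4 at 1.50 Å in the path's last minimum and C2-C8 measuring 1.49 Å at the product end of the path.

How high does the barrier lie, and where does the step finish? Energies come in the setting: gas-phase electronic energy, with barriers measured from the minimum on the reactant side. The neural network potential OrbMol v2 yielded the geometries and energies. The calculation finds a 4.4 kcal/mol barrier. The step as a whole carries a -38.5 kcal/mol reaction energy between the path's two minima. A single starting conformer stands behind the barrier. The potential approximates ωB97M-V/def2-TZVPD.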